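`CCC[C@@H:5]1[CH2:3][CH2:8][C:1]1=O`

Which of the bonds C8-C3, C5-C1, C8-C1 and C3-C5 are made and which are broken in `CCC[C@@H:5]1[CH2:3][CH2:8][C:1]1=O>>CCC[CH:5]=[CH2:3].O=[C:1]=[CH2:8]`?

The step drawn here, read from left to right, is a [2+2] cycloreversion of a cyclobutanone to a ketene and an alkene.

What does the reactant hold? The molecule `CCC[C@@H:5]1[CH2:3][CH2:8][C:1]1=O` is a single neutral species built on a four-membered ring of carbon atoms. Going round the ring, the atoms stand in the order C1, C5, C3, C8, and C8 closes back onto C1. C1 is the carbonyl carbon: it bears a doubly bonded oxygen, and its two ring neighbours are C5 and C8.

What sits on the other ring atoms? C5 bears one hydrogen and a straight propyl chain, and it is the one stereocentre of the molecule. C3 and C8 are plain methylene groups, each with two hydrogens and no other substituent.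

Which bonds are lost? C8-C3 breaks. C5-C1 breaks. These two ring bonds share no atom.

Which bonds are made? No pair of atoms that is unbonded in the reactant becomes bonded. The two remaining ring bonds carry the change instead: C8-C1 rises to a double bond, and C3-C5 rises to a double bond. These two bonds also share no atom, and the ring is gone.

What is new in the two products? One molecule has become two. In the ketene `[CH2:8]=[C:1]=O`, C1 now bears two double bonds, one to its oxygen and one to C8, which is a terminal methylene. In the alkene `[CH2:3]=[CH:5]CCC`, the new double bond joins C3, a terminal methylene, to C5, which still bears its hydrogen and its propyl chain and is no longer a stereocentre.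

Both barriers count from the reactant at its lowest located minimum, at B3LYP-D3(BJ)/def2-SVP, with geometries and harmonic frequencies of that level, as an ideal gas at 298.15 K and 1 atm; in this class one molecule passes through the saddle point. A Gibbs free energy of activation adds to the electronic barrier the changes in zero-point energy, thermal enthalpy and, times minus the temperature, entropy. 53.4 kcal/mol in electronic energy, 50.9 kcal/mol in free energy: a correction of -2.5 kcal/mol. The entropy term alone comes to -0.2 kcal/mol: a single molecule keeps its translation and nearly all its rotation on the way to the saddle point. Four in five of 44 counted reactions of the class show a correction from -2.7 kcal/mol to -1.4 kcal/mol, median -1.9 kcal/mol; here it lies inside that range. Taking 1.9 kcal/mol off the electronic barrier of each of these reactions gave the one in free energy to within 0.8 kcal/mol in at least four cases in five: the margin to keep. Here: 51.5 kcal/mol with the median correction, 50.9 kcal/mol by the calculation: 0.6 kcal/mol apart, inside the margin.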